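`FC(F)(F)OC[C:7](COC(F)(F)F)=[O+:1][O-:2].[OH2:8]`

The carbon labelled C7 carries two identical side arms, each a methylene group joined through an ether oxygen to a trifluoromethyl group. The same carbon is doubly bonded to O1, which bears a formal positive charge, and O1 is singly bonded to the terminal atom O2, which bears a formal negative charge. The other reactant is a water molecule, in which O8 is bonded to H8 and to a second hydrogen. The reaction as drawn is `FC(F)(F)OC[C:7](COC(F)(F)F)=[O+:1][O-:2].[OH2:8]>>FC(F)(F)OC[C:7](COC(F)(F)F)([O:1][OH:2])[OH:8]`. The step drawn here, read from left to right, is a gas-phase addition of the O-H bond of a single water or alcohol molecule across a carbonyl oxide.

Reading the two sides against each other, C7-O8 forms, O2-H8 forms and O8-H8 breaks. C7-O1 drops to a single bond. On the product side C7 has four single bonds, to the two methylene carbons, to O1 and to O8. O8 keeps its second hydrogen, the former H8 now stands on O2, and O1 and O2 are both formally neutral. Both side arms appear unchanged on C7. The water oxygen thus ends up on one end of the chain C7, O1, O2 and its hydrogen H8 on the other end.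

Energies and bond orders can now be attached to these changes. The level is B3LYP-D3(BJ)/def2-SVP in the gas phase and the energies are given in electronic energy, unless something else is named; a barrier is counted from the complex of the two partners. The bond orders are of Wiberg's kind, in the IAO basis and the charges are IAO charges. The three bonds to watch along the path are C7-O8, O2-H8 and O8-H8. 2% into the stretch of the path in which the bonds change, the electronic energy at B3LYP-D3(BJ)/def2-SVP in the gas phase stands at 4.1 kcal/mol above the complex of the two partners; C7-O8 is 2.30 Å long (bond order 0.12), O2-H8 is 1.81 Å long (0.11), O8-H8 is 0.99 Å long (0.77). The path has a single stage.

Where on this path does the transition state lie? The transition state comes at 36% of the stretch of the path in which the bonds change. How high does it stand? The calculation gives a 7.3 kcal/mol barrier in electronic energy above the complex of the two partners at B3LYP-D3(BJ)/def2-SVP in the gas phase. Beside it stands an 8.6 kcal/mol barrier in electronic energy above the complex of the two partners at ωB97M-V/def2-TZVP//B3LYP-D3(BJ)/def2-SVP in the gas phase. How far have the bond changes come at that point? Judged by how far the bond changes have come at the transition state, 27% on average (under 40% early, over 60% late), the transition state is early; the per cent of the stretch says where it lies on the way, which is another measure.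

Do O2-H8 and O8-H8 change together or one after the other? Along the path O2-H8 and O8-H8 change together. And where does each of the three bonds reach the midpoint of its change? C7-O8 reaches half of its change at 45% of the stretch of the path in which the bonds change; O2-H8 reaches half of its change at 46% of that stretch; O8-H8 reaches half of its change at 47% of that stretch.

The same three bonds, C7-O8, O2-H8 and O8-H8, are the ones to read again at the next point of the path. 97% into the stretch of the path in which the bonds change, the electronic energy at B3LYP-D3(BJ)/def2-SVP in the gas phase stands at 30.3 kcal/mol below the complex of the two partners; C7-O8 is 1.43 Å long (bond order 0.95), O2-H8 is 0.98 Å long (0.79), O8-H8 is 1.83 Å long (0.07). The point at 97% of that stretch is not the path's end: its energy stands 5.6 kcal/mol above the minimum at the product end of the path. The step has a reaction energy of -35.9 kcal/mol in electronic energy between the minima at the two ends of the path at B3LYP-D3(BJ)/def2-SVP in the gas phase.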